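In `C[C@@H:2]1[O:3][O:1][O:5][C@H:6]1C>>C[CH:2]=[O:3].C/[CH:6]=[O+:5]\[O-:1]`, the bonds to be broken are C6-C2 and O1-O3, and the two bonds that become double are C6-O5 and O3-C2.

The step drawn here, read from left to right, is a cycloreversion of a primary ozonide to a carbonyl oxide and a carbonyl compound.

The reactant `C[C@@H:2]1[O:3][O:1][O:5][C@H:6]1C` holds one five-membered ring, built from two carbons and three oxygens. Read round from C2, the ring atoms are C2, O3, O1, O5 and C6, and C6 is bonded back to C2. The three oxygens therefore form an unbroken chain, with O1 at its centre and O3 and O5 at its ends, each end attached to one carbon. Every ring bond is drawn single, and the molecule carries no formal charge. C2 and C6 each bear one methyl group and one hydrogen, so the two carbons have the same substituents, and both are drawn as stereocentres.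

The ring has one carbon-carbon bond, C6-C2, and this bond breaks. It also has two oxygen-oxygen bonds, and of these O1-O3 breaks. The oxygen O1 stays attached to O5. Two breaks in a ring of five atoms leave two fragments: one holds C2 and O3, and the other holds C6, O5 and O1. No atoms that were apart in the reactant become bonded.

In the carbonyl compound `C[CH:2]=[O:3]`, O3-C2 rises to a double bond, and C2 retains its methyl group and hydrogen. In the carbonyl oxide `C/[CH:6]=[O+:5]\[O-:1]`, C6-O5 rises to a double bond, and C6 retains its methyl group and hydrogen. O5 now bears a positive formal charge and the terminal O1 a negative one, so this product is neutral overall. Neither C2 nor C6 remains a stereocentre.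

In this class one molecule passes through the saddle point; level, geometries and harmonic frequencies: B3LYP-D3(BJ)/def2-SVP; an ideal gas, 298.15 K, 1 atm; barriers count from the reactant at its lowest located minimum.

The Gibbs free energy of activation is the electronic barrier plus the changes in zero-point energy and thermal enthalpy, plus the entropy term, which is minus the temperature times the change in entropy.

In electronic energy 16.6 kcal/mol, in free energy 14.5 kcal/mol: this reaction's correction comes to -2.1 kcal/mol.

The entropy term alone comes to -0.2 kcal/mol: a single molecule keeps its translation and nearly all its rotation on the way to the saddle point.

Over 32 counted reactions of the class: a median of -2.1 kcal/mol, -2.5 kcal/mol to -1.6 kcal/mol for four in five; here it lies inside that range.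

What to try on a further reaction of the class: take off 2.1 kcal/mol, allow a margin of 0.5 kcal/mol; at least four cases in five stayed inside that.

Here: 14.5 kcal/mol with the median correction, 14.5 kcal/mol by the calculation: 0.0 kcal/mol apart, inside the margin.

How often such an estimate holds was counted on some computed cases of the class; for further cases it may hold less often.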